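How high is the barrier for the loss of sulfur dioxide from `O=[S:2]1(=O)[CH2:3][CH:7]=[C:9](c2ncco2)[CH2:4]1`, and how does that number change with the kind of energy, the level of theory and the medium?

The molecule is a five-membered ring. Its sulfur, S2, carries two oxygens and sits between the methylene carbons C3 and C4. C3 is joined to C7, C4 is joined to C9, and C7 and C9 share the ring's double bond. C9 also carries the oxazole ring. In this step C3-S2 and C4-S2 break, C3-C7 and C9-C4 each rise to a double bond, and C7-C9 drops to a single bond. The products are `C=CC(=C)c1ncco1` and `O=S=O`.

From these structures the forecaster reasoned that this would be a cheletropic extrusion, with both carbon-sulfur bonds breaking in one concerted event. The forecaster judged that the oxazole ring would conjugate with the emerging C9-C4 double bond and trim the barrier slightly against the unsubstituted parent. The forecaster expected the electronic reaction energy to be positive, because two strong carbon-sulfur sigma bonds would be traded for one pi bond plus a very stable small molecule. Conjugation to the oxazole and the opening of the ring should reduce that cost.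

Energies are given in electronic energy at ωB97M-V/def2-TZVP//B3LYP-D3(BJ)/def2-SVP in the gas phase, unless something else is named, and a barrier is counted from the reactant at its lowest located minimum. The calculation gives a barrier of 34.3 kcal/mol in electronic energy above the reactant at its lowest located minimum at ωB97M-V/def2-TZVP//B3LYP-D3(BJ)/def2-SVP in the gas phase. The blind forecast of 33.0 kcal/mol for the barrier in electronic energy above the reactant at its lowest located minimum at ωB97M-V/def2-TZVP//B3LYP-D3(BJ)/def2-SVP in the gas phase lies 1.3 kcal/mol under the calculated value and counts as a hit. For the step as a whole, the computed result is a 19.5 kcal/mol reaction energy in electronic energy between the separate, relaxed molecules of the two sides at ωB97M-V/def2-TZVP//B3LYP-D3(BJ)/def2-SVP in the gas phase. The blind forecast of 9.0 kcal/mol for the reaction energy in electronic energy between the separate, relaxed molecules of the two sides at ωB97M-V/def2-TZVP//B3LYP-D3(BJ)/def2-SVP in the gas phase lies 10.5 kcal/mol under the calculated value.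

The saddle point stays the same while the kind of energy changes. Zero-point energy is the vibrational energy that a molecule retains in its lowest vibrational state. Adding this term leaves a barrier of 32.5 kcal/mol in electronic energy with zero-point energy above the reactant at its lowest located minimum at ωB97M-V/def2-TZVP//B3LYP-D3(BJ)/def2-SVP in the gas phase. Next in line stands a barrier of 32.8 kcal/mol in enthalpy above the reactant at its lowest located minimum at ωB97M-V/def2-TZVP//B3LYP-D3(BJ)/def2-SVP in the gas phase. The step to free energy yields a barrier of 32.1 kcal/mol in free energy (harmonic, 1 atm) above the reactant at its lowest located minimum at ωB97M-V/def2-TZVP//B3LYP-D3(BJ)/def2-SVP in the gas phase. Treating the low modes separately yields a barrier of 32.1 kcal/mol in free energy (low modes after Grimme, 1 atm) above the reactant at its lowest located minimum at ωB97M-V/def2-TZVP//B3LYP-D3(BJ)/def2-SVP in the gas phase. Changing the standard state gives a barrier of 32.1 kcal/mol in free energy (harmonic, 1 M) above the reactant at its lowest located minimum at ωB97M-V/def2-TZVP//B3LYP-D3(BJ)/def2-SVP in the gas phase, and applying both changes gives a barrier of 32.1 kcal/mol in free energy (low modes after Grimme, 1 M) above the reactant at its lowest located minimum at ωB97M-V/def2-TZVP//B3LYP-D3(BJ)/def2-SVP in the gas phase.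

The level of theory is the next variable. On the geometries optimised at B3LYP-D3(BJ)/def2-SVP, the saddle point's and those of the minima on both sides, the barrier in electronic energy above the reactant at its lowest located minimum in the gas phase comes to 19.5 kcal/mol at B3LYP-D3(BJ)/def2-SVP, 32.2 kcal/mol at M06-2X/def2-TZVP, 32.6 kcal/mol at PBE0-D3(BJ)/def2-TZVP, 29.9 kcal/mol at ωB97X-D/6-311+G(d,p) and 34.3 kcal/mol at ωB97M-V/def2-TZVP. Next come the shifts. Going from B3LYP-D3(BJ)/def2-SVP to M06-2X/def2-TZVP//B3LYP-D3(BJ)/def2-SVP, in electronic energy in the gas phase, raises the barrier, counted from the reactant at its lowest located minimum, by 12.6 kcal/mol. Going from B3LYP-D3(BJ)/def2-SVP to PBE0-D3(BJ)/def2-TZVP//B3LYP-D3(BJ)/def2-SVP, in electronic energy in the gas phase, raises the barrier, counted from the reactant at its lowest located minimum, by 13.1 kcal/mol. Going from B3LYP-D3(BJ)/def2-SVP to ωB97X-D/6-311+G(d,p)//B3LYP-D3(BJ)/def2-SVP, in electronic energy in the gas phase, raises the barrier, counted from the reactant at its lowest located minimum, by 10.4 kcal/mol.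

Solvent enters last. Going from the gas phase to a conductor-like polarizable continuum model of acetonitrile at B3LYP-D3(BJ)/def2-SVP, in electronic energy, raises the barrier, counted from the reactant at its lowest located minimum, by 1.3 kcal/mol, and going from the gas phase to the SMD (solvation model based on density) continuum model of acetonitrile at B3LYP-D3(BJ)/def2-SVP, in electronic energy, raises the barrier, counted from the reactant at its lowest located minimum, by 1.5 kcal/mol. Going from the gas phase to a conductor-like polarizable continuum model of toluene at B3LYP-D3(BJ)/def2-SVP, in electronic energy, moves the barrier, counted from the reactant at its lowest located minimum, by 0.8 kcal/mol, which counts as about the same, and going from the gas phase to the SMD (solvation model based on density) continuum model of toluene at B3LYP-D3(BJ)/def2-SVP, in electronic energy, moves the barrier, counted from the reactant at its lowest located minimum, by 0.9 kcal/mol, which counts as about the same.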